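Which bonds have to be made and broken, named by atom label, in `C[Si](C)(C)[C:5]1=[CH:4][O:8][C@@H:6]1C>>C[Si](C)(C)/[C:5](=[CH:6]\C)[CH:4]=[O:8]`, read from left to right? The step drawn here, read from left to right, is a four-electron ring opening of a 2H-oxete. One bond breaks: O8-C6, the link between the ring oxygen and the ring carbon that bears the methyl group. No new bond joins atoms that are apart in the reactant. O8-C4 rises to a double bond and C5-C6 rises to a double bond, while C4-C5 drops to a single bond. The reactant is a four-membered ring of three carbons and one oxygen, with a carbon-carbon double bond in the ring. The product is an open-chain aldehyde whose carbonyl carbon is attached to a carbon-carbon double bond. The trimethylsilyl group sits on C5, a hydrogen on C4, and a methyl group and a hydrogen on C6, which is a stereocentre in the reactant. In the product the methyl group and the trimethylsilyl group stand on the same side of C5-C6. Both reaction energies are taken between the reactant and the product, each at its lowest located minimum, the reactant side's energy being taken off the product side's; the class is one in which one molecule becomes another; the level is B3LYP-D3(BJ)/def2-SVP in the gas phase, for geometries and harmonic frequencies too. The correction of this step is -0.6 kcal/mol: its reaction energy is -25.1 kcal/mol in electronic energy and -25.7 kcal/mol with zero-point energy. The correction is a change in zero-point energy, the energy that every vibration keeps even at absolute zero: as many molecules leave as entered, and what changes is how stiff the vibrations are. Whatever the class, over 14,077 computed steps in which one molecule becomes another, the largest with 26 non-hydrogen atoms, 0.0 kcal/mol is the median correction, and from -0.9 kcal/mol to +1.8 kcal/mol lie four in five; for a step whose class is not counted, that gives: the electronic reaction energy as it stands, margin 1.8 kcal/mol. For the 319 steps counted in this class alone the correction has a median of -0.5 kcal/mol and spans -0.9 kcal/mol to -0.2 kcal/mol in four cases of five; this step's own correction lies inside that range. Knowing the class sharpens the estimate: take 0.5 kcal/mol off the electronic reaction energy of a further step to reach the one with zero-point energy, margin 0.4 kcal/mol, as far as that range reaches from the median; both margins are on the correction between the two kinds of energy, neither on the level's own error. Worked on this step, the rule by the count of molecules keeps -25.1 kcal/mol; computed: -25.7 kcal/mol; 0.6 kcal/mol apart, inside the count's margin of 1.8 kcal/mol. The class's rule on this step: -25.1 kcal/mol less 0.5 kcal/mol gives -25.6 kcal/mol, 0.1 kcal/mol from the computed -25.7 kcal/mol, inside the class's margin of 0.4 kcal/mol; the nearer estimate is the class's.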